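How does the step `C[CH:9]=[CH2:6].C=C(C)/[C:7](=[N:1]/[H])[O:5]C>>C=C(C)[C:7]#[N:1].C[O:5][CH:9](C)[CH3:6]` run, how high is its barrier, and what does its transition state look like?

Looking at nothing but the drawn structures, the forecaster thought of a group transfer in one motion, with the nitrogen-bound hydrogen and the methoxy group crossing the carbon-carbon double bond. Let us read the drawing carefully before we go on with that reasoning. Partner A is `[H]/[N:1]=[C:7](\[O:5]C)C(=C)C`, which bears N1, H1, O5 and C7, and partner B is `[CH2:6]=[CH:9]C`, which bears C6 and C9. In partner B, C9 carries the methyl group and C6 is the terminal methylene end. In partner A, O5 carries a methyl group and sits on C7, and H1 sits on N1. Comparing the two sides of the reaction, you can see that C6-H1 and C9-O5 form, while H1-N1 and O5-C7 break. The bond C9-C6 drops to a single bond, and C7-N1, drawn double in partner A, is drawn triple in `C=C(C)[C:7]#[N:1]`. The six atoms N1, C7, O5, C9, C6 and H1 make up the ring of the transition state.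

Now back to the forecaster, and to the height of the climb. The forecaster reasoned that the pi bond of C9-C6 would have to break and H1-N1 would have to stretch before the new bonds could pay anything back. It also argued that one strong carbon-oxygen bond would merely be traded for another, with small net gain. From these costs it inferred a figure for the barrier. The forecaster judged the two sides of the reaction to be close in energy, with at most a mild release. It concluded that the transition state should be central.

Then came the lengths. The forecaster pictured H1 near the midpoint between N1 and C6 at the saddle point, since a light hydrogen should sit there. It assumed that heavy-atom motion would trail the light hydrogen, and it expected C9-O5 to be still long at the saddle point.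

Now let us go through the calculation, one question at a time, beginning with the energies. Barriers are counted from the separated molecules; unless something else is named they are given in electronic energy, in the gas phase, at ωB97M-V/def2-TZVP//B3LYP-D3(BJ)/def2-SVP. Comparing the two sides of the reaction, the calculation arrives at a reaction energy of -6.4 kcal/mol in electronic energy between the separate, relaxed molecules of the two sides at ωB97M-V/def2-TZVP//B3LYP-D3(BJ)/def2-SVP in the gas phase. For the climb itself, the geometry calculation offers a 58.1 kcal/mol barrier in electronic energy above the separated molecules at B3LYP-D3(BJ)/def2-SVP in the gas phase. Our reference for the climb is a 65.0 kcal/mol barrier in electronic energy above the separated molecules at ωB97M-V/def2-TZVP//B3LYP-D3(BJ)/def2-SVP in the gas phase. The blind forecast of 47.0 kcal/mol for the barrier in electronic energy above the separated molecules at ωB97M-V/def2-TZVP//B3LYP-D3(BJ)/def2-SVP in the gas phase lies 18.0 kcal/mol under the calculated value.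

You may ask where that energy goes, so take the partners one at a time. Reshaping the first partner takes 64.4 kcal/mol of electronic energy to distort partner A into its transition-state shape at B3LYP-D3(BJ)/def2-SVP in the gas phase. Reshaping the second takes 17.9 kcal/mol of electronic energy to distort partner B into its transition-state shape at B3LYP-D3(BJ)/def2-SVP in the gas phase. When the two distorted partners meet, the calculation has an electronic interaction energy of -24.3 kcal/mol between the two distorted partners at the transition state at B3LYP-D3(BJ)/def2-SVP in the gas phase.

Next, look at the saddle point and at the motion that crosses it. The optimised structure has a single imaginary frequency of 1278i cm-1. In that motion, H1-N1 makes up 50% of the stretching of the four forming and breaking bonds in the imaginary mode, and C6-H1 makes up 46% of the stretching of the four forming and breaking bonds in the imaginary mode. For the two contacts between heavy atoms, C9-O5 makes up 2% of the stretching of the four forming and breaking bonds in the imaginary mode, and O5-C7 makes up 2% of the stretching of the four forming and breaking bonds in the imaginary mode.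

Let us follow H1 along its way. The bond it leaves shows an H1-N1 distance of 1.02 Å at the reactant end of the path and an H1-N1 distance of 1.43 Å at the transition state. The bond it enters ends with a C6-H1 distance of 1.10 Å at the product end of the path, and the saddle point has a C6-H1 distance of 1.29 Å at the transition state. The forecast of 1.45 Å for C6-H1 is 0.16 Å longer than the calculated value.

On the oxygen side, the new contact ends with a C9-O5 distance of 1.42 Å at the product end of the path, and the saddle point has a C9-O5 distance of 1.97 Å at the transition state. The forecast of 2.05 Å for C9-O5 is 0.08 Å longer than the calculated value and counts as a hit. The bond that O5 leaves shows an O5-C7 distance of 1.36 Å at the reactant end of the path and an O5-C7 distance of 1.65 Å at the transition state.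

Before we weigh the bonds, here is a word on terms: by bond order is meant the Wiberg bond order in the IAO basis, by charge the IAO charge, at B3LYP-D3(BJ)/def2-SVP. Between the two molecules, partner B has given up 0.13 e of charge at the transition state, and partner A has taken up 0.13 e of charge at the transition state. For the bonds that form and break, the bond order of C6-H1 at the transition state, 0.52, is larger than that of C9-O5, 0.40, and the bond order of H1-N1 at the transition state, 0.34, is smaller than that of O5-C7, 0.58. The two bonds drawn as multiple bonds show a bond order of 2.21 for C7-N1 at the transition state and a bond order of 1.30 for C9-C6.

Each bond can also be placed on its own scale, from its start to its end. C6-H1 stands at 55% of its change in bond order, and C9-O5 stands at 43% of its change in bond order. H1-N1 stands at 63% of its change in bond order, and O5-C7 stands at 44% of its change in bond order. On average the four forming and breaking bonds stand at 51% of their change in bond order, and the structure has a synchronicity of 0.90 at the transition state. Along the path the bonds change in one stage.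

That brings us to the look of the transition state as a whole. The blind forecast that the transition state would be central holds: this is a central transition state.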